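Isobutane and an imine that carries an aminooxy group on nitrogen exchange two hydrogen atoms in a single step: `C[CH:6](C)[CH3:7].NO[N:1]=[CH2:9]>>C[C:6](C)=[CH2:7].NO[NH:1][CH3:9]`. How high is the barrier of this step, and where does its transition state stand between reactants and products? The convention of the answer is this: barriers are counted from the separate reactants, each as the data set optimised it on its own; unless something else is named they are given in electronic energy, in the gas phase, at B3LYP-D3/TZVP. The energies are the RGD1 data set's own, at B3LYP-D3/TZVP; the set assigned the saddle point to this reaction with a trained classifier and reports no path followed from it at a DFT level; bond orders and charges are ours, at B3LYP-D3(BJ)/def2-SVP on the data set's geometries.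

The solution begins with the drawn structures. In the alkane `C[CH:6](C)[CH3:7]`, C6 is the tertiary carbon and bears H6, while C7 is one of the methyl carbons and bears H7. In the partner `NO[N:1]=[CH2:9]`, N1 and C9 share the double bond, and N1 also holds the oxygen of the aminooxy group. In the products the former H6 sits on N1 and the former H7 sits on C9. Two bonds to hydrogen therefore break, C6-H6 and C7-H7. Two others are new bonds, H6-N1 and H7-C9. Between the two carbons that give up hydrogen, C6-C7 rises to a double bond, and in the other molecule C9-N1 drops to a single bond. The six reacting atoms C6, H6, N1, C9, H7 and C7 make up a ring at the saddle point.

What would a solver expect for the height of the barrier? The forecaster reasoned that the alkane has no double bond to offer, so that both hydrogens would have to come out of strong saturated bonds at once. It reasoned that the developing double bond of the alkene would give back only part of that cost. A demanding barrier was therefore expected. The calculation gives a barrier of 47.3 kcal/mol in electronic energy at B3LYP-D3/TZVP in the gas phase (above the separate reactants, each as the data set optimised it on its own). On the barrier: the blind forecast of 48.0 kcal/mol for the barrier in electronic energy at B3LYP-D3/TZVP in the gas phase (above the separate reactants, each as the data set optimised it on its own) was 0.7 kcal/mol too high, which counts as a hit. For the balance of the two sides the calculation gives an 8.4 kcal/mol reaction energy in electronic energy at B3LYP-D3/TZVP in the gas phase (between the molecules of the two sides, each as the data set optimised it on its own). The way back has a reverse barrier in electronic energy at B3LYP-D3/TZVP in the gas phase (above the separate products, each as the data set optimised it on its own) that comes to 38.9 kcal/mol.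

The next question is the geometry around H6. The forecaster thought that the two methyl groups on C6 would stabilise the flattening tertiary carbon and make H6 the easier hydrogen to give up. It reasoned that nitrogen should be the better taker of hydrogen, so that the bond from H6 to C6 would be stretched beyond a normal bond and the contact from H6 to N1 would be the shorter of the two. At the saddle point the calculation places H7-C9 at 1.29 Å and H6-N1 at 1.35 Å and C7-H7 at 1.47 Å and C6-H6 at 1.32 Å at the transition state. On the new bond to nitrogen: the forecast of 1.30 Å for H6-N1 was 0.05 Å too short, which counts as a hit. On the breaking bond at the tertiary carbon: the forecast of 1.38 Å for C6-H6 was 0.06 Å too long, which counts as a hit.

The last question is the position of the transition state, and it is put to the bond orders. In what comes next, by bond order is meant the Wiberg bond order in the IAO basis, by charge the IAO charge, at B3LYP-D3(BJ)/def2-SVP on the data set's geometries. For the two new bonds, the bond order of H7-C9 at the transition state, 0.56, is larger than that of H6-N1, 0.44. For the two breaking bonds, the bond order of C7-H7 at the transition state, 0.39, is smaller than that of C6-H6, 0.47. The guess that H6 would be the easier hydrogen to give up, and nitrogen the better taker, does not hold at this saddle point, where the transfer of H7 is further along. The two bonds of the heavy atoms show a bond order of 1.32 for C6-C7 at the transition state and a bond order of 1.30 for C9-N1. Counted over the ring, on average the four forming and breaking bonds stand at 54% of their change in bond order. By this measure the transition state is central.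

The answer: a barrier of 47.3 kcal/mol in electronic energy at B3LYP-D3/TZVP in the gas phase (above the separate reactants, each as the data set optimised it on its own); a central transition state. A second calculation, at the more reliable ωB97M-V/def2-TZVP//B3LYP-D3(BJ)/def2-SVP and with each molecule at its lowest located minimum, gives this step a forward barrier of 54.3 kcal/mol.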